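`CC(C)/[CH:2]=[S+:6]/[O-:7].CC(C)C[C:9]#[CH:1]`

Let us start with what sits on the reacting atoms. C2 carries an isopropyl group and one hydrogen, and it is double-bonded to S6, which carries O7. C9 carries an isobutyl group, while C1, at the other end of the triple bond, carries only hydrogen. On the board we have `CC(C)/[CH:2]=[S+:6]/[O-:7].CC(C)C[C:9]#[CH:1]>>CC(C)C[C:9]1=[CH:1][C@@H:2](C(C)C)[S:6][O:7]1`.

As drawn, from left to right, this step is a 1,3-dipolar cycloaddition of a sulfine (a thiocarbonyl oxide) to an alkyne.

Reading across the arrow, C2-C1 and O7-C9 form, C2-S6 drops to a single bond, and C1-C9 drops to a double bond. The drawn product has a ring of five atoms.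

How high should the climb be? The forecaster reasoned that neither partner bore an activating group, and it thought there would be no strong electronic push. It judged the isopropyl and isobutyl groups to be mere inductive donors. The forecaster reasoned that the alkyne would be a poor partner because its linear framework would have to bend at the transition state. It expected a barrier above those of activated cases.

And the energy of the whole step? The forecaster reasoned that the weak carbon-sulfur pi bond would cost the step little. It expected strong new carbon-carbon and carbon-oxygen bonds. It thought the weak sulfur-oxygen linkage in the ring would temper the gain. It concluded that the step should be clearly exothermic.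

Now we turn to the calculation. What follows is electronic energy at ωB97M-V/def2-TZVP on geometries from B3LYP-D3(BJ)/def2-SVP in the gas phase wherever nothing else is named, with each barrier counted from the separated molecules.

The saddle point stands at a barrier in electronic energy above the separated molecules at ωB97M-V/def2-TZVP//B3LYP-D3(BJ)/def2-SVP in the gas phase that comes to 20.6 kcal/mol. The blind forecast of 22.0 kcal/mol for the barrier in electronic energy above the separated molecules at ωB97M-V/def2-TZVP//B3LYP-D3(BJ)/def2-SVP in the gas phase came out 1.4 kcal/mol too high, which counts as a hit.

Let us walk through the kinds of energy. With zero-point energy we write a barrier in electronic energy with zero-point energy above the separated molecules at ωB97M-V/def2-TZVP//B3LYP-D3(BJ)/def2-SVP in the gas phase that comes to 21.4 kcal/mol. Enthalpy gives a barrier in enthalpy above the separated molecules at ωB97M-V/def2-TZVP//B3LYP-D3(BJ)/def2-SVP in the gas phase that comes to 21.0 kcal/mol. For free energy we write a barrier in free energy (harmonic, 1 atm) above the separated molecules at ωB97M-V/def2-TZVP//B3LYP-D3(BJ)/def2-SVP in the gas phase that comes to 33.8 kcal/mol.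

The treatment of low modes after Grimme gives each vibration an entropy between that of a harmonic oscillator and that of a free rotor, closer to the rotor the softer the vibration, and it leaves zero-point energy and enthalpy harmonic. That treatment brings a barrier in free energy (low modes after Grimme, 1 atm) above the separated molecules at ωB97M-V/def2-TZVP//B3LYP-D3(BJ)/def2-SVP in the gas phase that comes to 34.9 kcal/mol. The other standard state gives a barrier in free energy (harmonic, 1 M) above the separated molecules at ωB97M-V/def2-TZVP//B3LYP-D3(BJ)/def2-SVP in the gas phase that comes to 31.9 kcal/mol. With both changes we reach a barrier in free energy (low modes after Grimme, 1 M) above the separated molecules at ωB97M-V/def2-TZVP//B3LYP-D3(BJ)/def2-SVP in the gas phase that comes to 33.0 kcal/mol.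

Next we keep the geometries and change the level. The barrier in electronic energy above the separated molecules in the gas phase, always with the saddle point and the minima on both sides as optimised at B3LYP-D3(BJ)/def2-SVP, comes to 10.2 kcal/mol at B3LYP-D3(BJ)/def2-SVP, 15.7 kcal/mol at M06-2X/6-311+G(d,p), 13.6 kcal/mol at M06-2X/6-31G(d) and 20.6 kcal/mol at ωB97M-V/def2-TZVP. Going from B3LYP-D3(BJ)/def2-SVP to M06-2X/6-31G(d)//B3LYP-D3(BJ)/def2-SVP, in electronic energy in the gas phase, raises the barrier, counted from the separated molecules, by 3.4 kcal/mol. Likewise, going from B3LYP-D3(BJ)/def2-SVP to M06-2X/6-311+G(d,p)//B3LYP-D3(BJ)/def2-SVP, in electronic energy in the gas phase, raises the barrier, counted from the separated molecules, by 5.5 kcal/mol.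

Last come the continuum media. Going from the gas phase to a conductor-like polarizable continuum model of toluene at B3LYP-D3(BJ)/def2-SVP, in electronic energy, raises the barrier, counted from the separated molecules, by 1.5 kcal/mol. Going from the gas phase to the SMD (solvation model based on density) continuum model of toluene at B3LYP-D3(BJ)/def2-SVP, in electronic energy, raises the barrier, counted from the separated molecules, by 1.5 kcal/mol. Going from the gas phase to a conductor-like polarizable continuum model of acetonitrile at B3LYP-D3(BJ)/def2-SVP, in electronic energy, raises the barrier, counted from the separated molecules, by 2.7 kcal/mol. Going from the gas phase to the SMD (solvation model based on density) continuum model of acetonitrile at B3LYP-D3(BJ)/def2-SVP, in electronic energy, raises the barrier, counted from the separated molecules, by 2.4 kcal/mol.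

Where does the step lead? The geometry's own level gives a reaction energy of -56.3 kcal/mol in electronic energy between the minima at the two ends of the path at B3LYP-D3(BJ)/def2-SVP in the gas phase. The path ends with a reaction energy of -47.1 kcal/mol in electronic energy between the minima at the two ends of the path at ωB97M-V/def2-TZVP//B3LYP-D3(BJ)/def2-SVP in the gas phase. We close on a reaction energy of -55.0 kcal/mol in electronic energy between the separate, relaxed molecules of the two sides at ωB97M-V/def2-TZVP//B3LYP-D3(BJ)/def2-SVP in the gas phase. The blind forecast of -38.0 kcal/mol for the reaction energy in electronic energy between the separate, relaxed molecules of the two sides at ωB97M-V/def2-TZVP//B3LYP-D3(BJ)/def2-SVP in the gas phase came out 17.0 kcal/mol too high.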